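`Cc1ccc([N+:3](=[CH2:6])[C-:9](C#N)[C:8](C)=[O:2])cc1`

The bond to be made is C6-O2, and the drawing breaks no bond outright. The reaction as drawn is `Cc1ccc([N+:3](=[CH2:6])[C-:9](C#N)[C:8](C)=[O:2])cc1>>Cc1ccc([N:3]2[CH2:6][O:2][C:8](C)=[C:9]2C#N)cc1`. On the left, N3 carries a formal positive charge and C9 a formal negative charge. N3 has three neighbours: the methylene carbon C6, joined by a double bond, the charged carbon C9, and a para-tolyl ring. C9 bears a cyano group and the acetyl carbon C8, and C8 carries a methyl group and the carbonyl oxygen O2. The atoms C6, N3, C9, C8 and O2 form an open chain, with C6 and O2 at its two ends. On the right, both formal charges are gone. N3-C6 drops to a single bond, and C8-O2 drops to a single bond. C9-C8 rises to a double bond. The product holds a five-membered ring. Its ring atoms are N3, C6, O2, C8 and C9. The ring oxygen O2 sits between C6 and C8, and the double bond of the ring joins C9 to C8. The cyano group stays on C9, the methyl group on C8 and the para-tolyl ring on N3.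

As drawn, from left to right, this step is a ring closure of an acyl azomethine ylide to a 4-oxazoline.

The path can now be followed from the reactant end. What follows is electronic energy at B3LYP-D3(BJ)/def2-SVP in the gas phase, with each barrier counted from the minimum at the reactant end of the path, wherever nothing else is named. The bond orders are of Wiberg's kind, in the IAO basis and the charges are IAO charges. The path has a single stage. Along this path, the atoms to look at are C6 and O2. Once 2% of the stretch of the path in which the bonds change lies behind, the electronic energy at B3LYP-D3(BJ)/def2-SVP in the gas phase has come to 4.8 kcal/mol above the minimum at the reactant end of the path; C6-O2 measures 2.46 Å (bond order 0.14).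

Where does the transition state lie? The transition state lies at 48% of the stretch of the path in which the bonds change. How high is that transition state? The calculation finds a barrier of 6.6 kcal/mol at B3LYP-D3(BJ)/def2-SVP in the gas phase, in electronic energy, above the minimum at the reactant end of the path, next to a barrier of 5.2 kcal/mol at ωB97M-V/def2-TZVP//B3LYP-D3(BJ)/def2-SVP in the gas phase, in electronic energy, above the minimum at the reactant end of the path. How far has the C6-O2 bond come at that saddle point? At the transition state the forming bond stands at 33% of its change in bond order; under 40% counts as early and over 60% as late, so it is early; the per cent of the stretch measures something else, the place on the way. And where on the way does C6-O2 reach the midpoint of its change? C6-O2 reaches half of its change at 62% of the stretch of the path in which the bonds change.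

The same pair of atoms, C6 and O2, comes next. Once 74% of the stretch of the path in which the bonds change lies behind, the electronic energy at B3LYP-D3(BJ)/def2-SVP in the gas phase has come to 2.7 kcal/mol above the minimum at the reactant end of the path; C6-O2 measures 1.75 Å (bond order 0.66). The path goes on beyond the point at 74% of that stretch: the energy there is still 9.9 kcal/mol above the minimum at the product end of the path. The step comes out with a -7.2 kcal/mol reaction energy at B3LYP-D3(BJ)/def2-SVP in the gas phase, in electronic energy, between the minima at the two ends of the path.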